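How can one saddle point have several barriers, and which number is the barrier of this reaction?

Let us look at the molecules before any number. Here is the step as drawn: `N#C[C:8]1=[CH:4][CH:2]=[CH:1]C1.COC[C:7](C)=[S:6]>>COC[C@:7]1(C)[C@:8]2(C#N)C[C@@H:1]([CH:2]=[CH:4]2)[S:6]1`. The cyano group sits on C8, one end of the diene unit that runs C8, C4, C2, C1. A ring methylene links C1 back to C8 and closes a five-membered ring. The other end, C1, carries a hydrogen. On the partner, C7 bears a methyl group and a methoxymethyl group and is double-bonded to S6. Reading across the arrow, C8-C7 and C1-S6 are new bonds. C7-S6 drops to a single bond, C8-C4 and C2-C1 each drop to a single bond, and C4-C2 rises to a double bond. At the transition state the reacting atoms form a ring of six atoms, and the arrangement is exo, with methoxymethyl as the reference group. As drawn, from left to right, this step is a hetero-Diels-Alder reaction of a diene with a thiocarbonyl compound.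

What is open? How high is the saddle point? From which zero do we count it? How far does the figure move when the level of theory changes, and when a continuum surrounds the molecules?

Here the level is ωB97M-V/def2-TZVP//B3LYP-D3(BJ)/def2-SVP in the gas phase, energies are told in electronic energy and a barrier is measured from the separated molecules, save where something else is named. The calculation finds a barrier of 9.9 kcal/mol above the separated molecules, in electronic energy at ωB97M-V/def2-TZVP//B3LYP-D3(BJ)/def2-SVP in the gas phase.

Now take the starting point. Two partners can be counted while apart, or from the complex they form at the reactant end of the path. The same saddle point also carries a barrier of 15.7 kcal/mol above the complex of the two partners, in electronic energy at ωB97M-V/def2-TZVP//B3LYP-D3(BJ)/def2-SVP in the gas phase.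

How far apart do the two zeros lie on the level that built the geometries? Counted from the complex of the two partners the barrier in electronic energy at B3LYP-D3(BJ)/def2-SVP in the gas phase is 8.4 kcal/mol higher than counted from the separated molecules. One caution: in a basis of this size each partner borrows the other's basis functions once the two are close, which lowers the complex and the transition state by a few kcal/mol against the separated molecules (basis-set superposition).

Next comes the level of theory. The structures stay fixed, and the energy is evaluated anew on each of them. Level after level on the same structures (the saddle point and the minima on both sides, from B3LYP-D3(BJ)/def2-SVP), the barrier in electronic energy above the separated molecules in the gas phase reads 4.3 kcal/mol at B3LYP-D3(BJ)/def2-SVP, 8.2 kcal/mol at B3LYP-D3(BJ)/def2-TZVP, 2.2 kcal/mol at PBE0-D3(BJ)/def2-SVP, 5.4 kcal/mol at PBE0-D3(BJ)/def2-TZVP and 9.9 kcal/mol at ωB97M-V/def2-TZVP.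

Each of these can be set beside the level that produced the geometry. Taking them in turn, set against B3LYP-D3(BJ)/def2-SVP, B3LYP-D3(BJ)/def2-TZVP//B3LYP-D3(BJ)/def2-SVP raises the barrier, counted from the separated molecules, by 3.9 kcal/mol; both barriers are in electronic energy in the gas phase. Next, set against B3LYP-D3(BJ)/def2-SVP, PBE0-D3(BJ)/def2-SVP//B3LYP-D3(BJ)/def2-SVP lowers the barrier, counted from the separated molecules, by 2.1 kcal/mol; both barriers are in electronic energy in the gas phase. The third comparison is this: set against B3LYP-D3(BJ)/def2-SVP, PBE0-D3(BJ)/def2-TZVP//B3LYP-D3(BJ)/def2-SVP raises the barrier, counted from the separated molecules, by 1.1 kcal/mol; both barriers are in electronic energy in the gas phase.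

The last question concerns the surroundings, with two continuum models for each of two solvents. At B3LYP-D3(BJ)/def2-SVP, in electronic energy, a conductor-like polarizable continuum model of acetonitrile in place of the gas phase raises the barrier, counted from the separated molecules, by 1.7 kcal/mol. Beside it, at B3LYP-D3(BJ)/def2-SVP, in electronic energy, the SMD (solvation model based on density) continuum model of acetonitrile in place of the gas phase raises the barrier, counted from the separated molecules, by 2.9 kcal/mol. Turning to the other solvent, at B3LYP-D3(BJ)/def2-SVP, in electronic energy, a conductor-like polarizable continuum model of toluene in place of the gas phase moves the barrier, counted from the separated molecules, by 0.9 kcal/mol: the two values count as about the same. Its second model completes the set: at B3LYP-D3(BJ)/def2-SVP, in electronic energy, the SMD (solvation model based on density) continuum model of toluene in place of the gas phase raises the barrier, counted from the separated molecules, by 2.9 kcal/mol.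

Where does the step lead? It ends at the bicyclic product `COC[C@@]1(C)S[C@@H]2C=C[C@@]1(C#N)C2`. The step has a -11.9 kcal/mol reaction energy between the minima at the two ends of the path, in electronic energy at B3LYP-D3(BJ)/def2-SVP in the gas phase. It also shows a -18.7 kcal/mol reaction energy between the minima at the two ends of the path, in electronic energy at ωB97M-V/def2-TZVP//B3LYP-D3(BJ)/def2-SVP in the gas phase.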